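Which groups sit at the reacting atoms of `[H]/N=[CH:1]/[N:2](N)[CH:5]=O`? C1 is the carbon of an imine: it carries a double bond to a nitrogen that bears one hydrogen, a single bond to the hydrogen H1, and a single bond to N2. N2 has three neighbours, all joined by single bonds: C1, C5 and an amino group. C5 is the carbon of a formyl group, with one hydrogen of its own and a double bond to oxygen. C1 and C5 are both joined to N2 and have no bond to each other. No atom carries a formal charge.

What does the step make of this molecule? As drawn, the step is `[H]/N=[CH:1]/[N:2](N)[CH:5]=O>>O=[CH2:5].N=[C:1]=[N:2]N`. One molecule gives two.

The steps of its class are taken from two public data sets and computed anew: those in which the same pattern of bonds between the same elements forms, breaks and changes in order.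

Where does H1 end up? C1-H1 breaks and C5-H1 is the new bond. C5 now bears two hydrogens and its oxygen: this is formaldehyde, `C=O`.

What becomes of N2? N2-C5 breaks, and N2-C1 rises to a double bond. C1 now bears two double bonds and no hydrogen, one to the imine nitrogen and one to N2, in `N=C=NN`.

Which parts stand outside the change? The amino group on N2, the hydrogen on the imine nitrogen, and the oxygen and original hydrogen of C5 keep their bonds as drawn.

Which atoms make up the reacting core? C1, N2, C5 and H1 form a ring of four atoms at the saddle point.

Both barriers are electronic energies in the gas phase, counted from the minimum at the reactant end of the path, on geometries from B3LYP-D3(BJ)/def2-SVP. At M06-2X/def2-TZVP this step's barrier is 85.8 kcal/mol, at ωB97M-V/def2-TZVP 84.7 kcal/mol: a move by -1.1 kcal/mol. Eight of ten of the 86 steps of its class computed alike show a move between -2.0 kcal/mol and -0.3 kcal/mol, with a median of -1.1 kcal/mol: this step lies inside that span. Add the class's median to a barrier at M06-2X/def2-TZVP: in eight of ten or more of these steps the sum lay within 0.9 kcal/mol of the barrier at ωB97M-V/def2-TZVP; on a next step of the class allow for as much. For this step too the sum came within the allowance: 84.7 kcal/mol, 0.0 kcal/mol from its barrier at ωB97M-V/def2-TZVP; without the median added the miss is 1.1 kcal/mol; this step is one of the 86 steps counted.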